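`C[c:2]1[c:9](O)[cH:8][nH][c:7]1N`

Notes to self, bond bookkeeping to start with. One new bond is needed: C7-C8 forms, joining the two ring carbons that flank the ring nitrogen. Around it, C9-C8 drops to a single bond, C9-C2 rises to a double bond, and C7-C2 drops to a single bond. The starting material is the five-membered ring `C[c:2]1[c:9](O)[cH:8][nH][c:7]1N`, with a methyl group on C2, a hydroxyl group on C9 and an amino group on C7. The product `C[C:2]1=[C:9](O)[CH:8]2N[C:7]12N` is bicyclic: C7, C8 and the nitrogen now make a three-membered ring, and C2, C9, C8 and C7 make a four-membered ring sharing the C7-C8 edge. At the saddle point the reacting atoms C7 and C8 form a ring of three atoms with the bridging nitrogen.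

Questions I want answered before I quote any number for this step. How high is the climb to that saddle point? How much does the answer move when the dispersion term is taken away, or when the functional and basis set are swapped? All stationary points were optimised at one level, and the other levels are single points on those geometries.

Convention for these notes: what follows is electronic energy at B3LYP-D3(BJ)/def2-SVP in the gas phase wherever nothing else is named, with each barrier counted from the minimum at the reactant end of the path.

For the geometry's own level the calculation gives an 86.7 kcal/mol barrier in electronic energy above the minimum at the reactant end of the path at B3LYP-D3(BJ)/def2-SVP in the gas phase. The product end of the path comes out with a reaction energy of 72.5 kcal/mol in electronic energy between the minima at the two ends of the path at B3LYP-D3(BJ)/def2-SVP in the gas phase.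

Next, the same functional with the dispersion correction left off. The calculation gives an 86.0 kcal/mol barrier in electronic energy above the minimum at the reactant end of the path at B3LYP/def2-SVP//B3LYP-D3(BJ)/def2-SVP in the gas phase, and alongside it a reaction energy of 71.6 kcal/mol in electronic energy between the minima at the two ends of the path at B3LYP/def2-SVP//B3LYP-D3(BJ)/def2-SVP in the gas phase. On the correction itself, at B3LYP-D3(BJ)/def2-SVP, in electronic energy, the D3(BJ) dispersion term moves the barrier, counted from the minimum at the reactant end of the path, by 0.7 kcal/mol, which counts as about the same.

Then the other functional with the other basis set. Here the calculation gives an 85.4 kcal/mol barrier in electronic energy above the minimum at the reactant end of the path at M06-2X/def2-TZVP//B3LYP-D3(BJ)/def2-SVP in the gas phase. For the two ends of the path it gives a reaction energy of 67.1 kcal/mol in electronic energy between the minima at the two ends of the path at M06-2X/def2-TZVP//B3LYP-D3(BJ)/def2-SVP in the gas phase. As for the shift against the geometry's own level, going from B3LYP-D3(BJ)/def2-SVP to M06-2X/def2-TZVP//B3LYP-D3(BJ)/def2-SVP, in electronic energy in the gas phase, lowers the barrier, counted from the minimum at the reactant end of the path, by 1.3 kcal/mol.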